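Start with what hangs on the reacting atoms. In `CC[C:9]#[N+:4][CH2-:7]` an ethyl group sits on C9, and C9 is triple-bonded to N4, which carries the formal plus charge. On the other side of N4 comes C7, a methylene end with the formal minus charge. In `C[C:5]#[C:3]c1cccnc1` C5 and C3 are the two alkyne carbons: a methyl group sits on C5 and a pyridine ring on C3. The ring nitrogen carries no label and is no reacting atom.

The step as drawn is `CC[C:9]#[N+:4][CH2-:7].C[C:5]#[C:3]c1cccnc1>>CC[C:9]1=[N:4][CH2:7][C:3](c2cccnc2)=[C:5]1C`. As drawn, from left to right, this step is a 1,3-dipolar cycloaddition of a nitrile ylide to an alkyne.

Reading the two sides against each other, two bonds form: C9-C5 and C7-C3. No drawn bond breaks. C5-C3 and C9-N4 are each drawn triple on the left and double on the right. The ethyl group, the methyl group and the pyridine ring stay on C9, C5 and C3. The product as drawn holds a five-membered ring. Going round it, the atoms are C9, N4, C7, C3 and C5, and C7 is now a ring methylene.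

Some conventions for the numbers. Unless something else is named, an energy here is an electronic energy at B3LYP-D3(BJ)/def2-SVP in the gas phase, and a barrier is counted from the complex of the two partners. By bond order is meant the Wiberg bond order in the IAO basis, by charge the IAO charge. Three things to pin down as I go along the path: the place of the transition state, the height of the barrier, the progress of the two new bonds.

Along the path I watch two pairs of atoms, C9 with C5 and C7 with C3. 26% into the stretch of the path in which the bonds change, the electronic energy at B3LYP-D3(BJ)/def2-SVP in the gas phase stands at 12.8 kcal/mol above the complex of the two partners; C9-C5 is 2.38 Å long (bond order 0.21), C7-C3 is 2.65 Å long (0.14).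

Where does the transition state lie? The transition state is reached at 29% of the stretch of the path in which the bonds change.

How high is the barrier? The calculation arrives at a barrier in electronic energy above the complex of the two partners at B3LYP-D3(BJ)/def2-SVP in the gas phase that comes to 12.8 kcal/mol. Beside it stands a barrier in electronic energy above the complex of the two partners at ωB97M-V/def2-TZVP//B3LYP-D3(BJ)/def2-SVP in the gas phase that comes to 14.7 kcal/mol.

How far have the forming bonds come at the transition state? At the transition state the two forming bonds stand, on average, at 19% of their change in bond order; under 40% counts as early and over 60% as late, so it is early; the per cent of the stretch measures something else, the place on the way. The path runs in one stage.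

Then the same two pairs, C9 with C5 and C7 with C3, once more: 74% into the stretch of the path in which the bonds change, the electronic energy at B3LYP-D3(BJ)/def2-SVP in the gas phase stands at 22.9 kcal/mol below the complex of the two partners; C9-C5 is 1.84 Å long (bond order 0.83), C7-C3 is 1.96 Å long (0.74).

The point at 74% of that stretch is not the path's end: its energy stands 60.9 kcal/mol above the minimum at the product end of the path. For the whole path the calculation gives a reaction energy in electronic energy between the minima at the two ends of the path at B3LYP-D3(BJ)/def2-SVP in the gas phase that comes to -83.8 kcal/mol.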